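Start with what is drawn. The diene `[CH2:9]=[CH:7]/[CH:2]=[CH:4]/C` carries a methyl group on one end, C4, and has a bare methylene at the other end, C9. The imine `C/[N:3]=[CH:8]/C1OCCO1` carries a methyl group on its nitrogen, N3, and a dioxolane ring on its carbon, C8. The whole step reads `C/[CH:4]=[CH:2]/[CH:7]=[CH2:9].C/[N:3]=[CH:8]/C1OCCO1>>C[C@H:4]1[CH:2]=[CH:7][CH2:9][C@H:8](C2OCCO2)[N:3]1C`. C9-C8 and C4-N3 are the new bonds. C8-N3 drops to a single bond, C9-C7 and C2-C4 each drop to a single bond, and C7-C2 rises to a double bond. The product ring holds six atoms.

As drawn, from left to right, this step is a hetero-Diels-Alder reaction of a diene with a heterodienophile.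

The forecaster reasoned that this imine would be a poor dienophile. It reasoned that the methyl group on N3 would do nothing to activate it. It thought the dioxolane ring on C8 would withdraw only mildly. It thought the methyl group on C4 would make the diene modestly electron-rich, and it expected a weak polarity match. It also reasoned that the methyl groups on C4 and N3 would come close at the forming bond and add to the barrier. Such a climb should stand above that of an activated imine. The forecaster reasoned that trading two pi bonds for two new sigma bonds would be strongly downhill. It thought the carbon-nitrogen pi bond would be worth more than an alkene pi bond, and it expected a smaller gain than in an all-carbon case.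

Now for the height of the climb. Unless something else is named, barriers are counted from the separated molecules and given in electronic energy, in the gas phase, at ωB97M-V/def2-TZVP//B3LYP-D3(BJ)/def2-SVP. In the calculation the step has a barrier of 19.7 kcal/mol at ωB97M-V/def2-TZVP//B3LYP-D3(BJ)/def2-SVP in the gas phase, in electronic energy, above the separated molecules. On that height, the blind forecast of 27.0 kcal/mol for the barrier in electronic energy above the separated molecules at ωB97M-V/def2-TZVP//B3LYP-D3(BJ)/def2-SVP in the gas phase lies 7.3 kcal/mol over the calculated value.

A chemist planning a reaction will ask which kind of energy that number is. Next comes a barrier of 22.4 kcal/mol at ωB97M-V/def2-TZVP//B3LYP-D3(BJ)/def2-SVP in the gas phase, in electronic energy with zero-point energy, above the separated molecules. Enthalpy gives a barrier of 21.2 kcal/mol at ωB97M-V/def2-TZVP//B3LYP-D3(BJ)/def2-SVP in the gas phase, in enthalpy, above the separated molecules. The free energy of activation is the difference in free energy between the transition state and the starting point, and it is the quantity that goes into a rate. Here the step shows a barrier of 37.1 kcal/mol at ωB97M-V/def2-TZVP//B3LYP-D3(BJ)/def2-SVP in the gas phase, in free energy (harmonic, 1 atm), above the separated molecules. The treatment of the low modes comes next, with a barrier of 37.1 kcal/mol at ωB97M-V/def2-TZVP//B3LYP-D3(BJ)/def2-SVP in the gas phase, in free energy (low modes after Grimme, 1 atm), above the separated molecules. A change of standard state gives a barrier of 35.2 kcal/mol at ωB97M-V/def2-TZVP//B3LYP-D3(BJ)/def2-SVP in the gas phase, in free energy (harmonic, 1 M), above the separated molecules.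

Where does the count start? The other starting point is the complex of the two partners, and there the calculation has a barrier of 20.9 kcal/mol at ωB97M-V/def2-TZVP//B3LYP-D3(BJ)/def2-SVP in the gas phase, in electronic energy, above the complex of the two partners. In free energy that same zero gives a barrier of 25.9 kcal/mol at ωB97M-V/def2-TZVP//B3LYP-D3(BJ)/def2-SVP in the gas phase, in free energy (harmonic, 1 atm), above the complex of the two partners. Counted from the complex of the two partners the barrier in electronic energy at B3LYP-D3(BJ)/def2-SVP in the gas phase is 4.3 kcal/mol higher than counted from the separated molecules. The depth of the complex is no sharp number here: in a double-zeta basis close partners borrow each other's basis functions, and that lowers both the complex and the transition state by a few kcal/mol against the separated molecules.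

Now to where the step leads. The path ends with a -29.1 kcal/mol reaction energy at ωB97M-V/def2-TZVP//B3LYP-D3(BJ)/def2-SVP in the gas phase, in electronic energy, between the minima at the two ends of the path. The same two minima carry a -26.6 kcal/mol reaction energy at B3LYP-D3(BJ)/def2-SVP in the gas phase, in electronic energy, between the minima at the two ends of the path. The two sides apart show a -34.2 kcal/mol reaction energy at ωB97M-V/def2-TZVP//B3LYP-D3(BJ)/def2-SVP in the gas phase, in electronic energy, between the separate, relaxed molecules of the two sides. The blind forecast of -29.0 kcal/mol for the reaction energy in electronic energy between the separate, relaxed molecules of the two sides at ωB97M-V/def2-TZVP//B3LYP-D3(BJ)/def2-SVP in the gas phase lies 5.2 kcal/mol over the calculated value.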